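Question: along which path does the step `CC(=O)Oc1ccc[c:7]([O:1][C:9](C)=[S:6])c1>>CC(=O)Oc1ccc[c:7]([S:6][C:9](C)=[O:1])c1` run, and how high is its barrier?

Answer: the drawn reactant is `CC(=O)Oc1ccc[c:7]([O:1][C:9](C)=[S:6])c1` and the drawn product is `CC(=O)Oc1ccc[c:7]([S:6][C:9](C)=[O:1])c1`. Both carry a six-membered benzene ring with two groups on it, set meta to each other. One of these groups is an acetoxy group, and it stands unchanged on both sides of the arrow. The other group is joined to the ring through C7, a ring carbon. In the reactant C7 carries O1, O1 is joined to C9, and C9 bears a methyl group and a double bond to S6. In the product C7 carries S6, S6 is joined to C9, and C9 bears the same methyl group and a double bond to O1. So C9 has O1 and S6 as neighbours on both sides of the arrow. The ring carbon C7 changes its partner from oxygen to sulfur. C7-S6 forms and C7-O1 breaks. O1-C9 rises to a double bond and C9-S6 drops to a single bond.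

As drawn, from left to right, this step is a 1,3 shift of an aryl group from oxygen to sulfur in O-aryl thiono compounds.

For the numbers along the path, unless something else is named, an energy here is an electronic energy at B3LYP-D3(BJ)/def2-SVP in the gas phase and a barrier is counted from the minimum at the reactant end of the path. As for the bonds, by bond order is meant the Wiberg bond order in the IAO basis, by charge the IAO charge. In the calculation, the path runs in one stage.

Where on the path does the transition state lie? The transition state is reached at 49% of the stretch of the path in which the bonds change.

Which lengths and bond orders do C7-S6 and C7-O1 have at that point? 49% into the stretch of the path in which the bonds change, the electronic energy at B3LYP-D3(BJ)/def2-SVP in the gas phase stands at 41.7 kcal/mol above the minimum at the reactant end of the path; C7-S6 is 2.29 Å long (bond order 0.54), C7-O1 is 1.87 Å long (0.43).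

How high is the barrier of the step? The calculation gives a barrier of 41.7 kcal/mol at B3LYP-D3(BJ)/def2-SVP in the gas phase, in electronic energy, above the minimum at the reactant end of the path. Beside it stands a barrier of 43.7 kcal/mol at ωB97M-V/def2-TZVP//B3LYP-D3(BJ)/def2-SVP in the gas phase, in electronic energy, above the minimum at the reactant end of the path.

How far have the bond changes come at the transition state? Judged by how far the bond changes have come at the transition state, 54% on average (under 40% early, over 60% late), the transition state is central; the per cent of the stretch says where it lies on the way, which is another measure.

What do C7-S6 and C7-O1 look like beyond the transition state? 96% into the stretch of the path in which the bonds change, the electronic energy at B3LYP-D3(BJ)/def2-SVP in the gas phase stands at 15.1 kcal/mol above the minimum at the reactant end of the path; C7-S6 is 1.99 Å long (bond order 0.94), C7-O1 is 2.27 Å long (0.04).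

The path goes on beyond the point at 96% of that stretch: the energy there is still 25.8 kcal/mol above the minimum at the product end of the path. The step has a -10.7 kcal/mol reaction energy at B3LYP-D3(BJ)/def2-SVP in the gas phase, in electronic energy, between the minima at the two ends of the path.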